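`COC(=O)[CH:2]=[N+:3]=[N-:9].C[C:5]1=[C:7](C)C(=O)OC1=O`

An ester group and a hydrogen sit on C2 of the left-hand molecule in `COC(=O)[CH:2]=[N+:3]=[N-:9].C[C:5]1=[C:7](C)C(=O)OC1=O>>COC(=O)[C@H:2]1[N:3]=[N:9][C@@:7]2(C)C(=O)OC(=O)[C@@:5]12C`; C2 is bonded to N3, and N3 to the terminal N9. In the right-hand molecule, C5 and C7 are joined by a double bond within a five-membered ring, which holds one ring oxygen between two carbonyl carbons. Each of C5 and C7 carries a methyl group and is bonded to one of those carbonyl carbons.

As drawn, from left to right, this step is a 1,3-dipolar cycloaddition of a diazo compound to an alkene.

Two new bonds are drawn, C2-C5 and N9-C7. In the same step C5-C7 drops to a single bond, and C2-N3 drops to a single bond. The product `COC(=O)[C@H:2]1[N:3]=[N:9][C@@:7]2(C)C(=O)OC(=O)[C@@:5]12C` has a double bond between N3 and N9, with N3 on C2 and N9 on C7. In it, C2, C5 and C7 each carry four single bonds.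

The saddle point and the minima on both sides were optimised at B3LYP-D3(BJ)/def2-SVP in the gas phase; every other level below is a single point on those structures. At the saddle point the reacting atoms form a ring of five atoms. Its shape is s-trans: the non-reacting carbonyl group on C2 has its oxygen on the side of its bond to C2 away from the double bond C2-N3.

How high is the barrier at the level of the geometry? What does each single point give for this saddle point and for the reaction energy? How far does each barrier stand from the one at the level of the geometry?

Energies are given in electronic energy at B3LYP-D3(BJ)/def2-SVP in the gas phase, unless something else is named, and a barrier is counted from the separated molecules. On the optimised structures the step meets a barrier of 12.7 kcal/mol in electronic energy above the separated molecules at B3LYP-D3(BJ)/def2-SVP in the gas phase. A single point on the same saddle point brings a barrier of 24.2 kcal/mol in electronic energy above the separated molecules at B3LYP/def2-SVP//B3LYP-D3(BJ)/def2-SVP in the gas phase. The next single point returns a barrier of 18.2 kcal/mol in electronic energy above the separated molecules at B3LYP-D3(BJ)/def2-TZVP//B3LYP-D3(BJ)/def2-SVP in the gas phase. Turning to a further level, the saddle point carries a barrier of 16.9 kcal/mol in electronic energy above the separated molecules at PBE0-D3(BJ)/def2-TZVP//B3LYP-D3(BJ)/def2-SVP in the gas phase. The following single point gives a barrier of 16.1 kcal/mol in electronic energy above the separated molecules at M06-2X/6-311+G(d,p)//B3LYP-D3(BJ)/def2-SVP in the gas phase. The series ends with a barrier of 15.8 kcal/mol in electronic energy above the separated molecules at ωB97X-D/def2-SVP//B3LYP-D3(BJ)/def2-SVP in the gas phase.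

Now the two ends of the step, taken in the same order of levels. The optimised minima give a reaction energy of -16.5 kcal/mol in electronic energy between the separate, relaxed molecules of the two sides at B3LYP-D3(BJ)/def2-SVP in the gas phase. The single points start with a reaction energy of -5.3 kcal/mol in electronic energy between the separate, relaxed molecules of the two sides at B3LYP/def2-SVP//B3LYP-D3(BJ)/def2-SVP in the gas phase. Next comes a reaction energy of -9.6 kcal/mol in electronic energy between the separate, relaxed molecules of the two sides at B3LYP-D3(BJ)/def2-TZVP//B3LYP-D3(BJ)/def2-SVP in the gas phase. After that stands a reaction energy of -18.3 kcal/mol in electronic energy between the separate, relaxed molecules of the two sides at PBE0-D3(BJ)/def2-TZVP//B3LYP-D3(BJ)/def2-SVP in the gas phase. Then the calculation has a reaction energy of -21.6 kcal/mol in electronic energy between the separate, relaxed molecules of the two sides at M06-2X/6-311+G(d,p)//B3LYP-D3(BJ)/def2-SVP in the gas phase. The series closes with a reaction energy of -23.9 kcal/mol in electronic energy between the separate, relaxed molecules of the two sides at ωB97X-D/def2-SVP//B3LYP-D3(BJ)/def2-SVP in the gas phase.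

The shifts of the barrier remain, each counted against the level of the geometry. Taking the single points in turn, in electronic energy in the gas phase, the change from B3LYP-D3(BJ)/def2-SVP to B3LYP/def2-SVP//B3LYP-D3(BJ)/def2-SVP raises the barrier, counted from the separated molecules, by 11.5 kcal/mol. For the next one, in electronic energy in the gas phase, the change from B3LYP-D3(BJ)/def2-SVP to B3LYP-D3(BJ)/def2-TZVP//B3LYP-D3(BJ)/def2-SVP raises the barrier, counted from the separated molecules, by 5.6 kcal/mol. With the one after it, in electronic energy in the gas phase, the change from B3LYP-D3(BJ)/def2-SVP to PBE0-D3(BJ)/def2-TZVP//B3LYP-D3(BJ)/def2-SVP raises the barrier, counted from the separated molecules, by 4.2 kcal/mol. Moving on along the series, in electronic energy in the gas phase, the change from B3LYP-D3(BJ)/def2-SVP to M06-2X/6-311+G(d,p)//B3LYP-D3(BJ)/def2-SVP raises the barrier, counted from the separated molecules, by 3.4 kcal/mol. For the remaining single point, in electronic energy in the gas phase, the change from B3LYP-D3(BJ)/def2-SVP to ωB97X-D/def2-SVP//B3LYP-D3(BJ)/def2-SVP raises the barrier, counted from the separated molecules, by 3.1 kcal/mol.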